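Begin with the ring of atoms in which the bonds change: in `CS[C:6](=[S:5])[O:4][CH2:1][CH2:2]OC(C)=O>>CS[C:6]([SH:5])=[O:4].CC(=O)O[CH:2]=[CH2:1]`, the reacting atoms at the saddle point are S5, C6, O4, C1, C2 and H2, and they form a ring of six atoms.

Where do you find these atoms in the reactant? Take `CS[C:6](=[S:5])[O:4][CH2:1][CH2:2]OC(C)=O` and read along it with me. C6 carries the methylthio group, a double bond to S5 and a single bond to O4. O4 is bonded to C1, a methylene carbon. C1 is bonded to C2, a second methylene carbon, and C2 carries the acetoxy group and two hydrogens, one of them H2.

Now look at the other side of the arrow. What has become of these atoms? In `CS[C:6]([SH:5])=[O:4]`, the former H2 stands on S5, S5 stays on C6, and O4 is the doubly bonded oxygen of C6. In `CC(=O)O[CH:2]=[CH2:1]`, C2 and C1 share a double bond, C2 keeps the acetoxy group and one hydrogen, and C1 is a terminal methylene carbon.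

So how many bonds form? One: H2-S5 forms. And how many break? Two: H2-C2 breaks and C1-O4 breaks. The reactant is one molecule, the products are two, and C1-O4 is the bond whose loss parts them. What about the remaining three bonds of the ring? C2-C1 rises to a double bond, O4-C6 rises to a double bond, and C6-S5 drops to a single bond. Walk round the ring at the saddle point and you meet six bonds, each of them changing. The methylthio group and the acetoxy group stand outside the ring.

How high is the barrier to passing through this ring?

Energies are electronic, at B3LYP-D3(BJ)/def2-SVP; the barrier is counted from the minimum at the reactant end of the path; each number in a solvent rests on single points at the gas-phase geometries and is set against the gas phase; 0.5 kcal/mol or less counts as about the same.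

For the transfer of H2 to S5, the calculation finds a barrier of 42.0 kcal/mol in the gas phase.

In acetonitrile the conductor-like model lowers the barrier by 0.7 kcal/mol and SMD lowers it by 0.6 kcal/mol.

In toluene the conductor-like model lowers the barrier by 0.3 kcal/mol and SMD leaves it unchanged to the tenth of a kcal/mol: both count as about the same as in the gas phase.

In the conductor-like model the barrier comes out about the same in acetonitrile and in toluene: 0.4 kcal/mol apart.

Charges are IAO charges.

The named atoms are, as drawn, the methylene carbons C1 and C2, the oxygen O4, the carbon C6, the sulfur S5 and the hydrogen H2, and at them H2-S5 forms, H2-C2 and C1-O4 break, C2-C1 and O4-C6 rise to double bonds, and C6-S5 drops to a single bond.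

Signs aside, the named atoms bear 0.24 e more charge at the transition state than at the reactant end of the path.

Take 100 steps computed alike whose named atoms bear over 0.10 e more charge, signs aside, at the transition state: acetonitrile in the conductor-like model lowers the barrier in 64 of them, leaves it about the same in 20 and raises it in 16; this step is among the 64 with the lower barrier; in SMD acetonitrile lowers this step's barrier.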